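How much does the barrier of this nitrone cycloaddition change when the side chain on the alkyne is swapped, and what happens at the transition state?

Start with what the drawing tells you. Here is the reaction of the trifluoromethoxy member: `C1CC[CH:8]=[N+:2]([O-:1])C1.FC(F)(F)OC[C:7]#[CH:6]>>FC(F)(F)OC[C:7]1=[CH:6][O:1][N:2]2CCCC[C@@H:8]21`. The nitrone `[O-:1][N+:2]1=[CH:8]CCCC1` is the same in both members, and it brings O1, N2 and C8 to the reaction. The alkyne brings C6 and C7. C6 is the terminal carbon and bears a hydrogen, while C7 bears the side chain. The new bonds are C8-C7 and O1-C6, so a ring of five atoms closes.

In `[CH:6]#[C:7]COC(F)(F)F` a methylene group stands on C7, and the oxygen on that methylene bears the trifluoromethyl group. The other member uses `[CH:6]#[C:7]CCOC`. There two methylene groups stand between C7 and the ether oxygen, and that oxygen bears a methyl group. The change therefore touches no reacting atom. In both members the atom on C7 is a methylene carbon, and the difference lies beyond it.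

Before any calculation, the forecaster reasoned that the barrier would depend mainly on how readily the alkyne accepts electron density at C6 and C7. It reasoned that the trifluoromethoxy group would pull on the triple bond through one methylene and would lower the energy of the empty pi orbital of the alkyne. It thought that the ether oxygen of the other member would act too weakly to matter, and that this alkyne should behave like a plain alkyl one. The forecaster expected the trifluoromethoxy member to have the lower barrier. It also guessed a size for the gap, and it reasoned that the effect would be inductive.

As for the numbers from the calculation, energies are given in electronic energy at ωB97M-V/def2-TZVP//B3LYP-D3(BJ)/def2-SVP in the gas phase and a barrier is counted from the complex of the two partners, unless something else is named. The blind forecast that the trifluoromethoxy member would have the lower barrier holds: the barrier in electronic energy above the complex of the two partners at ωB97M-V/def2-TZVP//B3LYP-D3(BJ)/def2-SVP in the gas phase for the methoxymethyl member, 19.8 kcal/mol, is higher than that for the trifluoromethoxy member, 18.7 kcal/mol. On the size of the gap, the blind forecast of 1.5 kcal/mol for the gap by which the trifluoromethoxy member would lie below the other, both barriers taken in electronic energy above the complex of the two partners at ωB97M-V/def2-TZVP//B3LYP-D3(BJ)/def2-SVP in the gas phase, came out 0.4 kcal/mol too large, which counts as a hit. In the calculation, the barrier in electronic energy above the complex of the two partners at ωB97M-V/def2-TZVP//B3LYP-D3(BJ)/def2-SVP in the gas phase of the trifluoromethoxy member lies 1.1 kcal/mol below that of the methoxymethyl member.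

Now look at each transition state, one bond at a time. The bond orders are of Wiberg's kind, in the IAO basis, at B3LYP-D3(BJ)/def2-SVP. The side chain hangs on C7. The bond to ask about next is C8-C7. In the optimised structures, C8-C7 at the transition state of the methoxymethyl member, 2.25 Å, is shorter than that bond at the transition state of the trifluoromethoxy member, 2.36 Å. Then comes O1-C6, at the terminal end of the alkyne. O1-C6 at the transition state of the methoxymethyl member, 2.07 Å, is longer than that bond at the transition state of the trifluoromethoxy member, 1.89 Å.

How evenly do the two forming bonds change? The synchronicity at the transition state of the methoxymethyl member, 0.98, is larger than that at the transition state of the trifluoromethoxy member, 0.86. For the methoxymethyl member on its own, at the transition state of the methoxymethyl member, C8-C7 and O1-C6 are about equally far along. How far have the two bonds come overall? The mean share of their change in bond order that the two forming bonds have made at the transition state of the methoxymethyl member, 32%, and that at the transition state of the trifluoromethoxy member, 34%, are about the same, and the transition state is early in both members. At the end of the path, the reaction energy in electronic energy between the minima at the two ends of the path at ωB97M-V/def2-TZVP//B3LYP-D3(BJ)/def2-SVP in the gas phase for the trifluoromethoxy member, -42.5 kcal/mol, is lower than that for the methoxymethyl member, -38.9 kcal/mol.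

And the forming bond lengths at the transition state, how do they go with the barrier in this pair?

In this pair the lower barrier in electronic energy above the complex of the two partners at ωB97M-V/def2-TZVP//B3LYP-D3(BJ)/def2-SVP in the gas phase goes with the shorter O1-C6 distance at the transition state.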